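The forecaster could see the two drawn structures, the list of bonds that change, and the method to be used; it could see no energy, no length and no bond order. The reactant `[CH3:1][N:3]1CC(=O)[CH2:4]1` is a four-membered ring that contains a nitrogen atom and a ketone carbon, and the nitrogen N3 bears a methyl group whose carbon is C1. The product `O=C1[CH2:4][CH2:1][NH:3]C1` is a five-membered ring in which C1 has become a ring member and N3 carries a hydrogen. Written with labels, the step is `O=C1C[N:3]([CH3:1])[CH2:4]1>>O=C1C[NH:3][CH2:1][CH2:4]1`. Reading one structure against the other, C1-C4 forms and N3-H1 forms, while C1-H1 breaks and N3-C4 breaks. The methyl carbon thus enters the ring between N3 and C4, and the hydrogen H1 that it gives up ends on N3. The reacting atoms close a ring of four atoms at the saddle point.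

The forecaster reasoned that nothing in the molecule would assist such a step. It mistakenly thought that the carbonyl group, which is in fact bonded directly to C4, would stand too remote from the breaking ring bond to help, and it supposed that the migrating hydrogen would come from an unactivated methyl carbon, though that carbon is actually α to the nitrogen. The forecaster argued that a tight ring of reacting atoms should overlap poorly, so that the broken bonds would be left largely unpaid for by the partly formed ones. A barrier well above those of ordinary polar chemistry was therefore expected. The forecaster judged that the opening of the small ring into the next ring size would release energy and should pull the saddle point toward the reactant side. It reasoned that the amount of bond reorganisation would keep the saddle point near the middle of the path, and its guess was a central transition state. For H1 the forecaster pictured a hydrogen shared about evenly between C1 and N3, so that both of its bonds should have the same length at the saddle point.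

The hydrogen is the natural place to begin. In the optimised reactant one finds C1-H1 measuring 1.10 Å at the reactant end of the path, and the saddle point has C1-H1 measuring 1.46 Å at the transition state. On this breaking bond, the forecast of 1.35 Å for C1-H1 came out 0.11 Å too short, which counts as a hit. The partner bond to nitrogen appears with N3-H1 measuring 1.13 Å, to be set beside N3-H1 measuring 1.02 Å at the product end of the path. The blind forecast of 1.35 Å for N3-H1 at the transition state came out 0.22 Å too long. The two skeletal bonds come next: the computed geometry shows C1-C4 measuring 2.75 Å and N3-C4 measuring 1.50 Å. The vibration that carries the molecule over the saddle point has a single imaginary frequency of 1485i cm-1; within it, C1-H1 makes up 69% of the stretching of the four forming and breaking bonds in the imaginary mode, and N3-H1 makes up 30% of the stretching of the four forming and breaking bonds in the imaginary mode.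

How far has each bond come? Here the bond orders are of Wiberg's kind, in the IAO basis and the charges are IAO charges, at B3LYP-D3(BJ)/def2-SVP. For the hydrogen transfer, C1-H1 has made 67% of its change in bond order at the transition state, and N3-H1 has made 61% of its change in bond order. For the skeleton, C1-C4 has made 5% of its change in bond order, and N3-C4 has made 6% of its change in bond order. Across the set, the four forming and breaking bonds have made 35% of their change in bond order on average. As to the place of the saddle point on the path, the blind forecast that the transition state would be central does not hold: the transition state is early.

What remains is the height of the climb. For the energies, the level is ωB97M-V/def2-TZVP//B3LYP-D3(BJ)/def2-SVP in the gas phase and the energies are given in electronic energy, unless something else is named; a barrier is counted from the minimum at the reactant end of the path. Between the two rings the calculation gives a reaction energy in electronic energy between the minima at the two ends of the path at ωB97M-V/def2-TZVP//B3LYP-D3(BJ)/def2-SVP in the gas phase that comes to -24.2 kcal/mol. With the geometries kept and the functional changed, the barrier in electronic energy above the minimum at the reactant end of the path in the gas phase, always with the saddle point and the minima on both sides as optimised at B3LYP-D3(BJ)/def2-SVP, comes to 84.0 kcal/mol at B3LYP-D3(BJ)/def2-SVP, 83.4 kcal/mol at M06-2X/def2-TZVP and 82.9 kcal/mol at ωB97M-V/def2-TZVP. Against that last value, the blind forecast of 78.0 kcal/mol for the barrier in electronic energy above the minimum at the reactant end of the path at ωB97M-V/def2-TZVP//B3LYP-D3(BJ)/def2-SVP in the gas phase came out 4.9 kcal/mol too low.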